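The (methoxycarbonyl)methyl member: `COC(=O)C[C:5]1=[C:2](OC)[C@H:3]2CC[C@@H:6]1[C:7]2=[O:8]>>COC(=O)C[C:5]1=[CH:6]CC[CH:3]=[C:2]1OC.[C-:7]#[O+:8]`

The ethyl member: `CC[C:5]1=[C:2](OC)[C@H:3]2CC[C@@H:6]1[C:7]2=[O:8]>>CC[C:5]1=[CH:6]CC[CH:3]=[C:2]1OC.[C-:7]#[O+:8]`

The two reactions drawn here belong to one class: read from left to right, each is a cheletropic loss of carbon monoxide from a cyclic ketone to a diene.

Same core in both the (methoxycarbonyl)methyl member and the ethyl member: a bridged bicyclic ketone, a six-membered carbon ring spanned across by a single carbonyl carbon. In the labels, C3 and C6 are the bridgeheads, C7 is the carbonyl carbon bearing O8, and C2-C5 is the ring's double bond. C2 carries a methoxy group and is bonded to C3; C5 is bonded to C6. Two methylene carbons link C3 and C6 on the other side of the ring.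

In both reactions two bonds break, C3-C7 and C6-C7, and none forms. C2-C5 drops to a single bond, and C3-C2 and C5-C6 each rise to a double bond. C7-O8 is a double bond in the ketone and is drawn as a triple bond in carbon monoxide.

The one change is the group on C5: a methylene bearing a methyl ester in the (methoxycarbonyl)methyl member, a plain ethyl group in the ethyl member. C5 loses no bond to a neighbour, and it stands directly next to C6, one of the two carbons that lose their bond to C7.

Each reaction gives carbon monoxide and a six-membered cyclic diene. In that diene, C3-C2 and C5-C6 are the double bonds, with the methoxy group still on C2 and the varied group still on C5.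

For either member a barrier is the height above the reactant at its lowest located minimum; no structure is optimised anew for either level: the geometries are those of B3LYP-D3(BJ)/def2-SVP; which barrier is the lower is said only for gaps over 1.0 kcal/mol; all barriers here are electronic energies in the gas phase.

At B3LYP/def2-SVP, the (methoxycarbonyl)methyl member has a barrier of 35.8 kcal/mol and the ethyl member one of 33.9 kcal/mol, a gap of 1.9 kcal/mol with the ethyl member as the lower.

The (methoxycarbonyl)methyl member's barrier stands at 33.4 kcal/mol and the ethyl member's at 33.4 kcal/mol at B3LYP-D3(BJ)/def2-SVP: the two are the same to the tenth, too close to call.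

From B3LYP/def2-SVP to B3LYP-D3(BJ)/def2-SVP the (methoxycarbonyl)methyl member's barrier moves by -2.4 kcal/mol and the ethyl member's by -0.5 kcal/mol; the gap between the two, counted as the ethyl member's barrier less the (methoxycarbonyl)methyl member's, changes from -1.9 kcal/mol to 0.0 kcal/mol, by 1.9 kcal/mol.

Across 320 counted pairs of 264 reactions in this class, a gap moves by 0.3 kcal/mol in the median where a barrier moves by 1.0 kcal/mol (sizes alone), and by 0.6 kcal/mol or less in eight pairs of ten; counted over the 129 pairs whose gap is called at B3LYP/def2-SVP: the same order at B3LYP-D3(BJ)/def2-SVP in 110, the other order in none, too close to call in 19; this pair is one of those counted.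

For a further pair of this class, carry the gap over from B3LYP/def2-SVP to B3LYP-D3(BJ)/def2-SVP unchanged and allow 0.6 kcal/mol, which covers eight cases of ten; a single barrier is another matter: its median move, 1.0 kcal/mol, is at least twice the gap's, 0.3 kcal/mol; these numbers leave aside how near either level comes to the truth.

Worked on this pair: a move of 1.9 kcal/mol, beyond the 0.6 kcal/mol that eight of ten keep; the ethyl member has the lower barrier at B3LYP/def2-SVP; at B3LYP-D3(BJ)/def2-SVP the two are too close to call.

How often such an estimate holds was counted on some computed cases of the class; for further cases it may hold less often.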